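Which groups sit at the reacting atoms? The reaction as drawn is `C[N+:2](C)([O-:5])[CH2:8][CH2:1]C1CC1>>C[N:2](C)[OH:5].C1CC1[CH:1]=[CH2:8]`. The reactant is an amine oxide: N2 carries two methyl groups, the formal positive charge and O5, which bears the formal negative charge. The remaining substituent on N2 is the methylene carbon C8, joined to C1. C1 carries a cyclopropyl group, a hydrogen and H1.

As drawn, from left to right, this step is a Cope elimination.

Which bonds change? The H1-C1 bond breaks and the H1-O5 bond forms. The C8-N2 bond breaks as well. The C1-C8 bond rises to a double bond.

What is new in the products? In `C[N:2](C)[OH:5]`, O5 now bears the former H1 and N2 bears no formal charge. The hydrocarbon `C=CC1CC1` has a vinyl group on its cyclopropyl ring.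

Barriers from the reactant at its lowest located minimum, in electronic energy, in the gas phase, on geometries optimised at B3LYP-D3(BJ)/def2-SVP.

-0.9 kcal/mol: by so much this step's barrier moves from M06-2X/def2-TZVP, 30.2 kcal/mol, to ωB97M-V/def2-TZVP, 29.3 kcal/mol. The 58 steps of its class computed alike show -0.7 kcal/mol in the median for that change, eight of ten between -1.0 kcal/mol and 0.0 kcal/mol: this step lies inside that span. The barrier at ωB97M-V/def2-TZVP of a next step computed alike is estimated by its barrier at M06-2X/def2-TZVP with the class's median added, give or take 0.7 kcal/mol: it held in eight of ten or more of these steps. This step's own barriers, 30.2 kcal/mol at M06-2X/def2-TZVP and 29.3 kcal/mol at ωB97M-V/def2-TZVP, differ by 0.9 kcal/mol; with the median added the sum reads 29.5 kcal/mol and misses by 0.2 kcal/mol: within the allowance. This step is one of the 58 steps counted.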